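Student: When people quote the barrier of this step, which number do they mean?

Tutor: Two bonds have to be made in `N#Cc1cccc([C:7]#[N+:6][CH2-:4])c1.CN(C)[C:3]#[N:8]>>CN(C)[C:3]1=[N:8][CH2:4][N:6]=[C:7]1c1cccc(C#N)c1`: C7-C3 and C4-N8. As drawn, from left to right, this step is a 1,3-dipolar cycloaddition of a nitrile ylide to a cyano group. Read the left side atom by atom. C7 carries the benzene ring with its second cyano group, N6 bears the positive charge, and C4 is the methylene end with the negative charge. In the partner, C3 carries the dimethylamino group and N8 is the terminal nitrogen. C7 bonds to C3 and C4 bonds to N8, so a ring closes. C3-N8 and N6-C7 each drop from a triple to a double bond. None of the bonds is drawn as breaking outright. The product carries a five-membered ring, and the cyano group on the benzene ring stands there unchanged.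

Now to your question. How high is the saddle point between these two ends? In which kind of energy is that height counted, and from which zero? One saddle point carries several correct numbers, so let us fix one convention and walk outward from it.

The setting, unless another is named: electronic energy, ωB97M-V/def2-TZVP//B3LYP-D3(BJ)/def2-SVP, the gas phase, with a barrier measured from the separated molecules. The calculation finds a barrier that comes to 9.2 kcal/mol in electronic energy above the separated molecules at ωB97M-V/def2-TZVP//B3LYP-D3(BJ)/def2-SVP in the gas phase. The next rung of the ladder is a barrier that comes to 10.7 kcal/mol in electronic energy with zero-point energy above the separated molecules at ωB97M-V/def2-TZVP//B3LYP-D3(BJ)/def2-SVP in the gas phase. Then comes a barrier that comes to 10.0 kcal/mol in enthalpy above the separated molecules at ωB97M-V/def2-TZVP//B3LYP-D3(BJ)/def2-SVP in the gas phase. The rung after that holds a barrier that comes to 23.7 kcal/mol in free energy (harmonic, 1 atm) above the separated molecules at ωB97M-V/def2-TZVP//B3LYP-D3(BJ)/def2-SVP in the gas phase.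

The soft vibrations can be handled differently. Grimme's treatment of low modes gives each vibration an entropy between that of a harmonic oscillator and that of a free rotor, closer to the rotor the softer the vibration, while zero-point energy and enthalpy stay harmonic. With this treatment the step has a barrier that comes to 24.6 kcal/mol in free energy (low modes after Grimme, 1 atm) above the separated molecules at ωB97M-V/def2-TZVP//B3LYP-D3(BJ)/def2-SVP in the gas phase.

The standard state is the last choice on the ladder. Switching it, the harmonic treatment gives a barrier that comes to 21.8 kcal/mol in free energy (harmonic, 1 M) above the separated molecules at ωB97M-V/def2-TZVP//B3LYP-D3(BJ)/def2-SVP in the gas phase. Its counterpart with the low modes treated after Grimme is a barrier that comes to 22.7 kcal/mol in free energy (low modes after Grimme, 1 M) above the separated molecules at ωB97M-V/def2-TZVP//B3LYP-D3(BJ)/def2-SVP in the gas phase.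

All of these count from the separated molecules. The two partners also form a complex, and that minimum is a starting point of its own. Counting from there, the calculation arrives at a barrier that comes to 17.9 kcal/mol in electronic energy above the complex of the two partners at ωB97M-V/def2-TZVP//B3LYP-D3(BJ)/def2-SVP in the gas phase. The same saddle point also carries a barrier that comes to 20.3 kcal/mol in free energy (harmonic, 1 atm) above the complex of the two partners at ωB97M-V/def2-TZVP//B3LYP-D3(BJ)/def2-SVP in the gas phase.

How far apart do the two zeros lie? Counted from the complex of the two partners the barrier in electronic energy at B3LYP-D3(BJ)/def2-SVP in the gas phase is 10.7 kcal/mol higher than counted from the separated molecules. Keep basis-set superposition in mind: with a double-zeta basis, partners that sit close use each other's basis functions, so the complex and the saddle point both come out a few kcal/mol too low relative to the separated molecules.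

And where does the step lead? The path shows a -57.9 kcal/mol reaction energy in electronic energy between the minima at the two ends of the path at B3LYP-D3(BJ)/def2-SVP in the gas phase. The calculation also gives a -63.6 kcal/mol reaction energy in electronic energy between the minima at the two ends of the path at ωB97M-V/def2-TZVP//B3LYP-D3(BJ)/def2-SVP in the gas phase.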